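Of bonds to be made and broken, `CC(C)C/[CH:2]=[CH:4]/[C:7](C)=[N+:5]=[N-:8]>>CC(C)C[C@H:2]1[CH:4]=[C:7](C)[N:5]=[N:8]1` has one made, C2-N8, and none broken. As drawn, from left to right, this step is a 1,5-electrocyclisation of a vinyldiazo compound to a 3H-pyrazole. The reactant `C[C:7](/[CH:4]=[CH:2]/CC(C)C)=[N+:5]=[N-:8]` is an open chain. Its carbon-carbon double bond, C2-C4, links to C7, and C7 is double-bonded to N5, which is double-bonded in turn to the terminal N8. The drawing places a formal positive charge on N5 and a formal negative charge on N8. C2 bears one hydrogen and an isobutyl group, C4 bears one hydrogen, and C7 bears a methyl group. The new C2-N8 bond joins the two ends of this chain, and C2, C4, C7, N5 and N8 make up the five-membered ring of the product `C[C:7]1=[CH:4][C@H:2](CC(C)C)[N:8]=[N:5]1`. In the same step, C2-C4 drops to a single bond, C4-C7 rises to a double bond, and C7-N5 drops to a single bond. The product is drawn with no formal charges. C2, now bonded to N8, C4, the isobutyl group and its hydrogen, is a stereocentre, drawn as one configuration. As its zero a barrier has the reactant at its lowest located minimum; all barriers rest on electronic energies from B3LYP-D3(BJ)/def2-SVP; every structure stays as optimised in the gas phase; a solvent model changes the energy alone. This step's barrier stands at 24.7 kcal/mol in a conductor-like polarizable continuum model of acetonitrile and at 24.1 kcal/mol in the SMD (solvation model based on density) continuum model of acetonitrile: a change of -0.6 kcal/mol. Across the 99 steps counted in this class, this change of model moves the barrier by -0.6 kcal/mol in the median; -0.7 kcal/mol to -0.3 kcal/mol covers eight of ten steps; this step is one of the counted; it lies within that span. For a further step that belongs to this class, the barrier in the SMD model of acetonitrile is estimated as the one in the conductor-like model of acetonitrile less 0.6 kcal/mol, in most cases within 0.3 kcal/mol (so far does the span reach from its median); the margin tells how well the one model's barrier can stand in for the other's, nothing on either model's accuracy. For the step at hand, 24.7 kcal/mol less 0.6 kcal/mol gives 24.1 kcal/mol, the very value computed in the SMD model of acetonitrile, to the tenth; had nothing been taken off, 0.6 kcal/mol would lie between the two.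

How often such an estimate holds was counted on some computed cases of the class; for further cases it may hold less often.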